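`CO[C:1]1=[CH:8][C:5](=O)[C@@H:2]1C1CC1`

C5-C2, C5-C8, C1-C2 and C8-C1 are the four bonds at stake in `CO[C:1]1=[CH:8][C:5](=O)[C@@H:2]1C1CC1>>CO/[C:1]([CH:8]=[C:5]=O)=[CH:2]\C1CC1`. The step drawn here, read from left to right, is an electrocyclic ring opening of a cyclobutenone to a vinylketene.

What is the reactant? In `CO[C:1]1=[CH:8][C:5](=O)[C@@H:2]1C1CC1`, the atoms C1, C8, C5 and C2 make up a four-membered ring, with a double bond drawn between C8 and C1. C5 is the ketone carbon of the ring and carries the carbonyl oxygen. C1 bears the methoxy group through its oxygen, and C8 bears one hydrogen. C2 is the one saturated ring atom: a stereocentre that bears one hydrogen and the cyclopropyl group.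

Which bond is lost? C5-C2 breaks. This single bond joins the ketone carbon to the stereocentre. It is the one bond on the list that breaks, and no bond forms. The four-membered ring opens at this point, and its atoms remain joined as a chain in the order C2, C1, C8, C5.

What becomes of the other three bonds? C8-C1 drops to a single bond. C1-C2 rises to a double bond. C5-C8 rises to a double bond.

What is new in the product? In `CO/[C:1]([CH:8]=[C:5]=O)=[CH:2]\C1CC1`, C5 bears two double bonds, one to C8 and one to the oxygen, and this is the ketene unit. C2 is an alkene carbon with no stereocentre left, and it bears its hydrogen and the cyclopropyl group. As drawn, the methoxy group and the cyclopropyl group stand cis across the new double bond.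

What is left untouched? The methoxy group remains on C1, the hydrogen remains on C8, and the three-membered ring of the cyclopropyl group is drawn intact on both sides.

Counted from the reactant at its lowest located minimum; in this class one molecule passes through the saddle point; all at B3LYP-D3(BJ)/def2-SVP, geometries and harmonic frequencies too, as an ideal gas at 298.15 K and 1 atm. A Gibbs free energy of activation adds to the electronic barrier the changes in zero-point energy, thermal enthalpy and, times minus the temperature, entropy. In electronic energy 23.8 kcal/mol, in free energy 21.4 kcal/mol: this reaction's correction comes to -2.4 kcal/mol. By itself the entropy term is -0.6 kcal/mol: on one molecule's way to the saddle point, translation and nearly all rotation stay as they were. Four in five of 606 counted reactions of the class show a correction from -2.4 kcal/mol to -1.3 kcal/mol, median -1.8 kcal/mol; here it lies at the lower end of that range. What to try on a further reaction of the class: take off 1.8 kcal/mol, allow a margin of 0.6 kcal/mol; at least four cases in five stayed inside that. 23.8 kcal/mol less 1.8 kcal/mol leaves 22.0 kcal/mol; computed: 21.4 kcal/mol; the gap, 0.6 kcal/mol, lies inside the margin.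

How often such an estimate holds was counted on some computed cases of the class; for further cases it may hold less often.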